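`C[Si](C)(C)[C-:6]([CH:2]=[CH2:8])[N+:9]#[C:3]C>>C[Si](C)(C)[C:6]1=[CH:2][CH2:8][C:3](C)=[N:9]1`

`CO[C-:6]([CH:2]=[CH2:8])[N+:9]#[C:3]C>>CO[C:6]1=[CH:2][CH2:8][C:3](C)=[N:9]1`

As drawn, from left to right, either reaction is a 1,5-electrocyclisation of a C-vinyl nitrile ylide.

Same in both the trimethylsilyl member and the methoxy member: an open chain of five heavy atoms, C8, C2, C6, N9, C3 in that order. C8 is the terminal methylene carbon, double-bonded to C2, which carries one hydrogen. C6 carries the formal negative charge, N9 the formal positive charge, and N9 is triple-bonded to C3, which carries a methyl group. The bond changes are shared as well. C3-C8 forms, joining the two chain ends. C2-C8 drops to a single bond. C6-C2 rises to a double bond. As drawn, the link between N9 and C3 is triple on the left and double on the right. No bond breaks. What differs is the one group on C6: the trimethylsilyl member has a trimethylsilyl group bound there through silicon, the methoxy member a methoxy group bound through oxygen. C6 is no end of the new bond, but it is an end of C6-C2, and it stands next to C2 and N9. Each product is neutral, with the group still on C6 and the methyl group still on C3. Each product holds a five-membered ring of four carbons and one nitrogen.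

No lower barrier is named where the two lie within 1.0 kcal/mol; every barrier below is an electronic energy at B3LYP-D3(BJ)/def2-SVP; either member's barrier starts from the reactant at its lowest located minimum; no structure is optimised anew in the solvent model: the geometries are the gas-phase ones.

The barriers in the gas phase are 14.9 kcal/mol for the trimethylsilyl member and 10.1 kcal/mol for the methoxy member, a gap of 4.8 kcal/mol with the methoxy member as the lower.

In a conductor-like polarizable continuum model of acetonitrile the barrier is 14.4 kcal/mol for the trimethylsilyl member and 9.9 kcal/mol for the methoxy member: the two lie 4.5 kcal/mol apart, and the methoxy member has the lower barrier.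

The trimethylsilyl member's barrier moves by -0.5 kcal/mol from the gas phase to the conductor-like model of acetonitrile, the methoxy member's by -0.2 kcal/mol; the methoxy member's barrier less the trimethylsilyl member's makes a gap of -4.8 kcal/mol before the change and of -4.5 kcal/mol after, a move of 0.3 kcal/mol.

Taking the counted pairs of the class together, 112 pairs of 98 reactions, a single barrier moves by a median of 0.3 kcal/mol, the gap of a pair by a median of 0.3 kcal/mol, signs left aside; eight of ten gaps stay within 0.5 kcal/mol; 57 of the pairs have a gap that is called in the gas phase: in the conductor-like model of acetonitrile the order is kept in 48 of these, turned round in none and too close to call in 9; the count takes in this pair too.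

With a further pair of the class in view, the gap in the conductor-like model of acetonitrile is estimated as the gap in the gas phase, plus or minus 0.5 kcal/mol in eight cases of ten; a single barrier moves no further here than a gap: 0.3 kcal/mol in the median against 0.3 kcal/mol; none of these numbers says how accurate the continuum model is.

This pair's own move of the gap, 0.3 kcal/mol, lies within the 0.5 kcal/mol that covers eight cases of ten; the methoxy member has the lower barrier in the gas phase and in the conductor-like model of acetonitrile alike: the order holds.

How often such an estimate holds was counted on some computed cases of the class; for further cases it may hold less often.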